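Bonds to make in `COC(=O)C[C:2]#[N+:4][S-:1].Fc1cccc([CH:3]=[O:9])c1>>COC(=O)C[C:2]1=[N:4][S:1][O:9][C@@H:3]1c1cccc(F)c1`: C2-C3 and S1-O9, with no bond drawn as breaking outright. As drawn, from left to right, this step is a 1,3-dipolar cycloaddition of a nitrile sulfide to a carbonyl group. This way round is one of two ways in which these two partners could add; calculation alone does not settle which way such partners take in an experiment.

Left-hand partner, read atom by atom: a methyl ester group, then a methylene, then C2, joined by a triple bond to N4, then S1 on N4. N4 is drawn with the formal plus charge and S1 with the formal minus. The other partner is an aldehyde: C3 carries one hydrogen and a double bond to O9, and its benzene ring has fluorine meta to C3.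

On the right, read the new ring: C2, N4, S1, O9, C3, and back to C2. The product as drawn holds a five-membered ring, with no formal charges left. C3-O9 drops to a single bond. C2-N4 is drawn triple on the left and double on the right. Neighbours are easy to count from the drawing: C2 has two on the left and three on the right, C3 goes from three to four, and S1 and O9 each go from one to two. C3 is drawn as a stereocentre in the product. The methylene stays attached to C2 and the fluorinated ring to C3, which puts both groups on the new ring's two carbons.

Conventions for everything below. Here the level is B3LYP-D3(BJ)/def2-SVP in the gas phase, energies are told in electronic energy and a barrier is measured from the complex of the two partners, save where something else is named. Charges are IAO charges and bond orders are Wiberg bond orders in the IAO basis.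

Where do C2-C3 and S1-O9 stand near the start of the stretch? At 4% of the stretch of the path in which the bonds change, the electronic energy at B3LYP-D3(BJ)/def2-SVP in the gas phase is 9.0 kcal/mol above the complex of the two partners, with C2-C3 at 2.62 Å (bond order 0.05), S1-O9 at 2.79 Å (0.05).

What do C2-C3 and S1-O9 look like further along the stretch? At 49% of that stretch the energy is 21.3 kcal/mol, with C2-C3 at 2.01 Å (bond order 0.39), S1-O9 at 2.42 Å (0.27). The path goes on beyond the point at 49% of that stretch: the energy there is still 25.1 kcal/mol above the minimum at the product end of the path. The calculation gives a -3.8 kcal/mol reaction energy in electronic energy between the minima at the two ends of the path at B3LYP-D3(BJ)/def2-SVP in the gas phase.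

How high is the top of the path? In the calculation the step has a barrier that comes to 21.5 kcal/mol in electronic energy above the complex of the two partners at B3LYP-D3(BJ)/def2-SVP in the gas phase. Beside it stands a barrier that comes to 23.0 kcal/mol in electronic energy above the complex of the two partners at ωB97M-V/def2-TZVP//B3LYP-D3(BJ)/def2-SVP in the gas phase.

Where does the transition state lie on the path? 52% of the stretch of the path in which the bonds change lies before the transition state. And how does it rate by the bond changes themselves? Judged by how far the bond changes have come at the transition state, 42% on average (under 40% early, over 60% late), the transition state is central; the per cent of the stretch says where it lies on the way, which is another measure. The path has a single stage. On the same geometries the more reliable ωB97M-V/def2-TZVP gives this step a reaction energy of -17.3 kcal/mol.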